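`CC[N+:3](=[CH2:8])[O-:1].C1[CH:9]=[CH:2]1`

Both reactions pair the same three-membered ring alkene, `[CH:2]1=[CH:9]C1`, with a nitrone, and the same five atoms take part in each: O1, N3 and C8 of the nitrone, C9 and C2 of the ring. Written with labels, the two reactions are `CC[N+:3](=[CH2:8])[O-:1].C1[CH:9]=[CH:2]1>>CC[N:3]1[CH2:8][C@@H:9]2C[C@@H:2]2[O:1]1` and `C=CC[N+:3](=[CH2:8])[O-:1].C1[CH:9]=[CH:2]1>>C=CC[N:3]1[CH2:8][C@@H:9]2C[C@@H:2]2[O:1]1`. Two bonds form, C8-C9 and O1-C2. C8-N3 drops to a single bond, and so does C9-C2. The product is a bicycle: a five-membered ring of O1, N3, C8, C9 and C2 shares the C9-C2 bond with the three-membered ring.

What differs is the group on N3: ethyl in `[CH2:8]=[N+:3]([O-:1])CC`, allyl in `C=CC[N+:3](=[CH2:8])[O-:1]`. The group thus stands directly on a reacting atom. As drawn, N3 gains no bond and loses none, yet it carries C8-N3 and N3-O1, and its two neighbours C8 and O1 each take up a new bond. The allyl group brings a carbon-carbon double bond of its own, and that bond stays intact in the product as drawn.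

Does this change at N3 alter the barrier, and by how much? Does it shift the progress of the new bonds at the transition state? Does it touch the energy at which the step ends?

For all energies here, barriers are counted from the separated molecules; unless something else is named they are given in electronic energy, in the gas phase, at ωB97M-V/def2-TZVP//B3LYP-D3(BJ)/def2-SVP. In the calculation, going from the ethyl member to the allyl member lowers the barrier in electronic energy above the separated molecules at ωB97M-V/def2-TZVP//B3LYP-D3(BJ)/def2-SVP in the gas phase by 1.3 kcal/mol, from 5.9 kcal/mol to 4.6 kcal/mol.

Now the transition states, where by bond order is meant the Wiberg bond order in the IAO basis, at B3LYP-D3(BJ)/def2-SVP. The questions start with the two new bonds, C8-C9 and O1-C2, each with one end on an atom bonded to N3. Which of them has come further in the ethyl member? At the transition state of the ethyl member, C8-C9 and O1-C2 are about equally far along. And in the allyl member? At the transition state of the allyl member, C8-C9 and O1-C2 are about equally far along.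

How far along the path do these structures lie, and how do the two members compare in progress and evenness? The transition state is early in both members, and the two members are about the same in the mean share of their change in bond order that the two forming bonds have made, the share of its change in bond order that C8-C9 has made, the share of its change in bond order that O1-C2 has made and the synchronicity, all at the transition state.

Where does the step end? The reaction energy in electronic energy between the separate, relaxed molecules of the two sides at ωB97M-V/def2-TZVP//B3LYP-D3(BJ)/def2-SVP in the gas phase for the ethyl member, -58.9 kcal/mol, and that for the allyl member, -59.8 kcal/mol, are about the same.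

How does the pair look with the functional and basis set of the geometries? As computed, the barrier in electronic energy above the separated molecules at B3LYP-D3(BJ)/def2-SVP in the gas phase for the ethyl member, 1.6 kcal/mol, is higher than that for the allyl member, 0.1 kcal/mol.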